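`CC(C)/[CH:2]=[S+:8]/[O-:4].COC(OC)[C:5]#[CH:7]>>COC(OC)[C:5]1=[CH:7][O:4][S:8][C@H:2]1C(C)C`

`CC(C)/[CH:2]=[S+:8]/[O-:4].C[Si](C)(C)[C:5]#[CH:7]>>CC(C)[C@H:2]1[S:8][O:4][CH:7]=[C:5]1[Si](C)(C)C`

The two reactions drawn here belong to one class: read from left to right, each is a 1,3-dipolar cycloaddition of a sulfine (a thiocarbonyl oxide) to an alkyne.

The single change between the two drawings is the group on C5. The dimethoxymethyl member has a dimethoxymethyl group there, a carbon carrying two methoxy groups and one hydrogen; the trimethylsilyl member has a trimethylsilyl group, a silicon carrying three methyl groups. C5 gains a bond, so the changed group sits directly on a reacting atom. Everything else is shared. The sulfine is the same molecule in both: C2 carries an isopropyl group and one hydrogen and is double-bonded to S8, which carries O4, with a formal plus charge on S8 and a formal minus charge on O4. The alkyne is terminal, with a triple bond C5-C7 and one hydrogen on C7. Two bonds form, C2-C5 and O4-C7. C2-S8 drops to a single bond and C5-C7 drops to a double bond. Each product is a neutral ring of five atoms, running C2, S8, O4, C7, C5, with the isopropyl group on C2 and the varied group on C5.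

All barriers here are electronic energies from one level, B3LYP-D3(BJ)/def2-SVP; both members' barriers are counted from the separated molecules; at 1.0 kcal/mol or less a gap counts as too close to call; the geometries come from the gas phase for both media.

The dimethoxymethyl member comes to a barrier of 8.2 kcal/mol in the gas phase, the trimethylsilyl member to one of 9.6 kcal/mol: the two lie 1.4 kcal/mol apart, and the dimethoxymethyl member has the lower barrier.

For the dimethoxymethyl member the barrier in a conductor-like polarizable continuum model of acetonitrile is 11.5 kcal/mol, for the trimethylsilyl member it is 12.8 kcal/mol; the dimethoxymethyl member's is the lower by 1.3 kcal/mol.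

Going from the gas phase to the conductor-like model of acetonitrile, the barrier of the dimethoxymethyl member moves by +3.3 kcal/mol, that of the trimethylsilyl member by +3.2 kcal/mol; the gap, the trimethylsilyl member's barrier less the dimethoxymethyl member's, goes from +1.4 kcal/mol to +1.3 kcal/mol: a move of 0.1 kcal/mol.

Across 562 counted pairs of 457 reactions in this class, the median size of a barrier's move is 3.0 kcal/mol, that of a gap's move 0.4 kcal/mol; 1.0 kcal/mol or less is the move of eight gaps in ten; among the 276 pairs with a called gap in the gas phase the order is the same in the conductor-like model of acetonitrile for 221, the other way round for 1 and too close to call for 54; this pair is among those counted.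

When a further pair of the class is taken up, the gap in the conductor-like model of acetonitrile is estimated as the gap in the gas phase, plus or minus 1.0 kcal/mol in eight cases of ten; the barriers themselves move at least twice as far: 3.0 kcal/mol in the median against 0.4 kcal/mol; the 1.0 kcal/mol comes from the spread of the gaps' moves and says nothing of the error of the continuum model.

Here the gap moves by 0.1 kcal/mol, which is within the allowance of 1.0 kcal/mol; the dimethoxymethyl member has the lower barrier in the gas phase and in the conductor-like model of acetonitrile alike: the order holds.

How often such an estimate holds was counted on some computed cases of the class; for further cases it may hold less often.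

Oxidised sulfur needs a larger basis than def2-SVP. On the same geometries the more reliable ωB97M-V/def2-TZVP gives gas-phase barriers of 19.6 kcal/mol for the dimethoxymethyl member and 20.6 kcal/mol for the trimethylsilyl member.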